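`COC(=O)C[C:7]([CH2:4][O:9][CH:1]=[CH2:3])=[CH2:2]`

C3-C2 has to form and O9-C4 has to break in `COC(=O)C[C:7]([CH2:4][O:9][CH:1]=[CH2:3])=[CH2:2]>>COC(=O)C[C:7](=[CH2:4])[CH2:2][CH2:3][CH:1]=[O:9]`. The step drawn here, read from left to right, is a Claisen-type [3,3]-sigmatropic rearrangement of an allyl vinyl or allyl aryl ether, sulfide or amine. The reactant `[CH2:3]=[CH:1][O:9][CH2:4][C:7](=[CH2:2])CC(=O)OC` is a methyl ester whose carbonyl carbon carries a methylene group, and that methylene group is bonded to C7. C7 is an alkene carbon: it holds C2, a methylene end, by a double bond, and C4, a methylene group, by a single bond. C4 is bonded to the ether oxygen O9, and O9 carries the vinyl group in which C1 is double-bonded to C3. The product `[CH2:4]=[C:7]([CH2:2][CH2:3][CH:1]=[O:9])CC(=O)OC` is again a methyl ester, and it is also an aldehyde. C3-C2, the new bond, joins two methylene carbons. C1-O9 rises to a double bond, and C1, bearing one hydrogen, is the aldehyde carbon. C3-C1 drops to a single bond. C4-C7 rises to a double bond, with C4 now a methylene end, and C7-C2 drops to a single bond. The chain from C7 runs through C2 and C3 to C1. Among the reacting atoms, C7 carries the one carbon substituent, the methylene group that leads to the ester; the other reacting carbons bear hydrogen alone. The two levels differ in how the energy is computed, not in the structures: the geometries are those of B3LYP-D3(BJ)/def2-SVP; a reaction energy is the difference between the reactant and the product, each at its lowest located minimum; the energies are electronic, in the gas phase. This step's reaction energy is -14.1 kcal/mol at M06-2X/def2-TZVP and -16.5 kcal/mol at ωB97M-V/def2-TZVP: the reaction energy shifts by -2.4 kcal/mol. Over 2,197 counted steps of this class, the median shift is -2.6 kcal/mol and eight of ten fall between -3.4 kcal/mol and -1.4 kcal/mol; among those counted, this step lies inside that span. Given a further step of the class, the class's rule gives that step's reaction energy at ωB97M-V/def2-TZVP as the one at M06-2X/def2-TZVP less 2.6 kcal/mol, give or take 1.2 kcal/mol, as far as that span reaches from the median; that margin is on the change of level alone. On this step: -14.1 kcal/mol less 2.6 kcal/mol gives -16.7 kcal/mol, against -16.5 kcal/mol at ωB97M-V/def2-TZVP; the two values lie 0.2 kcal/mol apart, inside the margin.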